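`CC(=O)N[CH2:2][CH2:5][Se@@:8](C)=[O:7]`

An acetamido nitrogen sits directly on C2 in `CC(=O)N[CH2:2][CH2:5][Se@@:8](C)=[O:7]`, and a ring carbon of the 3-furyl group sits on C2 in `C[Se@@:8](=[O:7])[CH2:5][CH2:2]c1ccoc1`. C2 bears H2, and its neighbour C5 bears Se8, which carries a methyl group and O7. Nothing else differs between the two molecules. The reactions as drawn are `CC(=O)N[CH2:2][CH2:5][Se@@:8](C)=[O:7]>>CC(=O)N[CH:2]=[CH2:5].C[Se:8][OH:7]` and `C[Se@@:8](=[O:7])[CH2:5][CH2:2]c1ccoc1>>C[Se:8][OH:7].c1cc([CH:2]=[CH2:5])co1`. H2-O7 forms, H2-C2 breaks, C5-Se8 breaks, Se8-O7 drops to a single bond, and C2-C5 rises to a double bond. The varied group therefore stands on an atom that loses a bond, and it stays on the new alkene.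

The forecaster pictured H2 leaving as a proton, with a partial negative charge developing on C2. It reasoned that the 3-furyl ring would conjugate with the forming double bond and would spread that charge. It reasoned that the nitrogen lone pair of the acetamido group would push electron density into C2 and would hamper the loss of H2. The forecaster judged that conjugation in the acetamido alkene would arrive too late to offset this. The forecaster expected the 3-furyl member to have the lower barrier, and it guessed a definite size for the gap.

What follows is electronic energy at ωB97M-V/def2-TZVP on geometries from B3LYP-D3(BJ)/def2-SVP in the gas phase wherever nothing else is named, with each barrier counted from the reactant at its lowest located minimum. The blind forecast that the 3-furyl member would have the lower barrier holds: the barrier in electronic energy above the reactant at its lowest located minimum at ωB97M-V/def2-TZVP//B3LYP-D3(BJ)/def2-SVP in the gas phase for the acetamido member, 30.0 kcal/mol, is higher than that for the 3-furyl member, 26.3 kcal/mol. As for the size of the gap, the blind forecast of 5.0 kcal/mol for the gap by which the 3-furyl member would lie below the other, both barriers taken in electronic energy above the reactant at its lowest located minimum at ωB97M-V/def2-TZVP//B3LYP-D3(BJ)/def2-SVP in the gas phase, came out 1.3 kcal/mol too large, which counts as a hit. In the calculation, the barrier in electronic energy above the reactant at its lowest located minimum at ωB97M-V/def2-TZVP//B3LYP-D3(BJ)/def2-SVP in the gas phase of the 3-furyl member lies 3.7 kcal/mol below that of the acetamido member.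

What do the transition states look like? By bond order is meant the Wiberg bond order in the IAO basis, by charge the IAO charge, at B3LYP-D3(BJ)/def2-SVP. The varied group stands on C2. The bonds to ask about next are H2-C2 and H2-O7, which carry the hydrogen between C2 and O7. At the transition state of the acetamido member, H2-C2 and H2-O7 are about equally far along. H2-C2 and H2-O7 are about equally far along at the transition state of the 3-furyl member. C2 is the atom that bears the group, and here the charge on C2 at the transition state of the 3-furyl member, -0.29 e, is more negative than that at the transition state of the acetamido member, -0.19 e. Next comes the selenium, where the calculation has a charge of 0.73 e on Se8 at the transition state of the acetamido member and a charge of 0.75 e on Se8 at the transition state of the 3-furyl member. The two members are about the same in the mean share of their change in bond order that the three forming and breaking bonds have made, the charge on H2, the charge on C5, the charge on O7 and the synchronicity, all at the transition state. The transition state is central in both members. For the end of the step, the reaction energy in electronic energy between the separate, relaxed molecules of the two sides at ωB97M-V/def2-TZVP//B3LYP-D3(BJ)/def2-SVP in the gas phase for the acetamido member, 0.6 kcal/mol, and that for the 3-furyl member, 1.2 kcal/mol, are about the same. A second pair of barriers comes from the method that supplied the geometries. The barrier in electronic energy above the reactant at its lowest located minimum at B3LYP-D3(BJ)/def2-SVP in the gas phase for the 3-furyl member, 19.6 kcal/mol, is lower than that for the acetamido member, 22.0 kcal/mol.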